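Look at the reaction the way the forecaster did, with nothing in front of you but the drawing: `CC[N+:2](=[CH2:7])[O-:6].O=C[CH:8]=[CH2:1]>>CC[N:2]1[CH2:7][C@@H:8](C=O)[CH2:1][O:6]1`. The forecaster thought that C7 should be open to attack because it carries no substituent. The step drawn here, read from left to right, is a 1,3-dipolar cycloaddition of a nitrone to an alkene. Partner A is `[CH2:7]=[N+:2]([O-:6])CC`, which bears N2, O6 and C7, and partner B is `[CH2:1]=[CH:8]C=O`, which bears C1 and C8.

What can you read off the drawing alone? Two bonds form, C7-C8 and O6-C1. In the same step C7-N2 drops to a single bond and C8-C1 drops to a single bond. Walk around the product and you count N2, C7, C8, C1 and O6, a ring of five, with the formyl group on C8.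

Now follow the reasoning toward numbers. The forecaster reasoned that the unsubstituted carbon and the activated alkene should keep the barrier down. What about the two new contacts? The forecaster argued that the carbon-carbon bond should be the more advanced of the two. It expected C7-C8 to be the shorter distance at the transition state, with O6-C1 trailing it. And the look of that transition state? The forecaster expected an early one with both forming bonds still long because the cycloaddition should release energy.

Time to open the calculation. The setting, unless another is named: electronic energy, ωB97M-V/def2-TZVP//B3LYP-D3(BJ)/def2-SVP, the gas phase, with a barrier measured from the separated molecules. Does the path stop at an intermediate on the way? The path runs in one stage.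

How high is the climb? You get two answers here. One is a 3.4 kcal/mol barrier above the separated molecules, in electronic energy at B3LYP-D3(BJ)/def2-SVP in the gas phase. The other is a 7.7 kcal/mol barrier above the separated molecules, in electronic energy at ωB97M-V/def2-TZVP//B3LYP-D3(BJ)/def2-SVP in the gas phase. The blind forecast of 11.0 kcal/mol for the barrier in electronic energy above the separated molecules at ωB97M-V/def2-TZVP//B3LYP-D3(BJ)/def2-SVP in the gas phase turned out 3.3 kcal/mol too high. And how much energy comes out over the whole step? Next to the barrier stands a reaction energy that comes to -31.2 kcal/mol between the separate, relaxed molecules of the two sides, in electronic energy at ωB97M-V/def2-TZVP//B3LYP-D3(BJ)/def2-SVP in the gas phase.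

What does it cost the two molecules to reach the saddle point? The electronic distortion energy of partner A at B3LYP-D3(BJ)/def2-SVP in the gas phase, 14.6 kcal/mol, is larger than that of partner B, 8.8 kcal/mol. Against that stands an electronic interaction energy of -19.9 kcal/mol between the two distorted partners at the transition state at B3LYP-D3(BJ)/def2-SVP in the gas phase. And the frontier orbitals? The gap from the HOMO of partner A to the LUMO of partner B at B3LYP-D3(BJ)/def2-SVP, 4.2 eV, is smaller than the gap from the HOMO of partner B to the LUMO of partner A at B3LYP-D3(BJ)/def2-SVP, 6.5 eV.

Now go to the geometry of the saddle point. This one is exo, with the formyl group turned s-trans to the reacting C8-C1 double bond, and the five reacting atoms form a ring. Take the carbon-carbon contact: the optimised structure has a C7-C8 distance of 2.24 Å at the transition state. The forecast of 2.20 Å for C7-C8 turned out 0.04 Å too short, which counts as a hit. Cross the ring to the other contact, where you find an O6-C1 distance of 1.96 Å. The forecast of 2.38 Å for O6-C1 turned out 0.42 Å too long. For comparison, the finished ring carries a C7-C8 distance of 1.56 Å at the product end of the path and an O6-C1 distance of 1.44 Å.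

One convention before we go on: charges are IAO charges and bond orders are Wiberg bond orders in the IAO basis, at B3LYP-D3(BJ)/def2-SVP. What happens to the ends of partner A? On the carbon end you have a charge of -0.26 e on C7 at the reactant end of the path and a charge of -0.16 e on C7 at the transition state. On the oxygen end you have a charge of -0.50 e on O6 at the reactant end of the path and a charge of -0.41 e on O6 at the transition state.

How far have the bonds come, then? The saddle point shows a C7-C8 bond order of 0.35 and an O6-C1 bond order of 0.44. The bonds of the old framework stand at a C7-N2 bond order of 1.41, a C8-C1 bond order of 1.42 and an N2-O6 bond order of 1.18. Put as progress, C7-C8 stands at 36% of its change in bond order, and O6-C1 stands at 45% of its change in bond order. The forecast that C7-C8 would be the more advanced and shorter contact does not hold: O6-C1 leads on both counts. The two forming bonds have made 41% of their change in bond order on average. The blind forecast that the transition state would be early does not hold: the transition state is central.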